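`[c:7]1([cH:3]cc(OC)c[c:2]1OC)-[c:6]1[c:4]2[cH:5]cccc2nc([n:1]1)N1CCN(C)CC1`

A benzene ring carrying two methoxy groups is joined by the single bond C6-C7 to a fused pair of six-membered rings in `[c:7]1([cH:3]cc(OC)c[c:2]1OC)-[c:6]1[c:4]2[cH:5]cccc2nc([n:1]1)N1CCN(C)CC1` (case A). That fused pair consists of a benzene ring and a ring with two nitrogens, and the carbon between those nitrogens bears a saturated six-membered ring, attached through one nitrogen and with a methyl group on its opposite nitrogen. The origin of the energies and coordinates is OrbMol v2, a neural network potential. Next to the axis of case A, C2 bears a methoxy group, C3 bears a hydrogen, C4 belongs to a fused ring and N1 is bare.

In `c1cccn2[c:10]1[c:11]([n:12]c2-c1ccc(o1)CO)-[c:9]1[c:15]([O:13]C)ccc[cH:14]1` (case B), a benzene ring with one methoxy group meets, through C9-C11, the five-membered ring of a fused system, where a six-membered ring shares a bridgehead nitrogen with it. A furan ring with a hydroxymethyl group sits on the carbon between that bridgehead nitrogen and N12. Around C9-C11 of case B, C15 bears a methoxy group, C14 bears a hydrogen, C10 belongs to a fused ring and N12 is bare.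

The third molecule, `c1([n:16]2[c:21](-[c:22]3[cH:18]c(OC)cc[c:19]3[O:17]C)[n:20]nc2cc(C)n1)C` (case C), again has a benzene ring with two methoxy groups, here joined through C22-C21 to a five-membered ring with three nitrogens. That ring is fused at N16 to a six-membered ring holding a further nitrogen and two methyl groups. Of the four atoms beside the axis of case C, C19 bears a methoxy group, C18 bears a hydrogen, N16 belongs to a fused ring and N20 is bare.

Each shows the passage of two joined aromatic rings through a common plane. How do the barriers rank across these three passages? The pairing of the ring edges comes first, and it can be read from each drawing. At the saddle point C4 of case A faces C3 and N1 faces C2. Where C4 of case A passes C3, H5···H3 closes to 1.65 Å at the saddle. The twist of one ring against the other of case A moves from about 65° through 12° at the saddle to about 65°. In the flat form of case B C15 lines up with N12, and C14 with C10. On the edge where C15 of case B faces N12, the closest contact at the saddle point is O13···N12 at 2.62 Å. The angle between the two ring planes of case B moves from about 55° through 0° in the transition structure to about 55°. In the flat form of case C C19 lines up with N20, and C18 with N16. Where C19 of case C passes N20, the nearest approach is O17···N20 at 2.54 Å. The twist about C22-C21 of case C reads 12° at the saddle point, against about 65° in the form it leaves and about 65° in the form it reaches.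

Barriers count from the starting form, in gas-phase electronic energy. The passage through the first axis costs a climb of 13.9 kcal/mol to the saddle point for case A. The end minus the start of case A comes to 0.0 kcal/mol, and the two count as level. The passage through the second axis requires a climb of 5.9 kcal/mol to the saddle point for case B. The end of case B lies at 0.0 kcal/mol against the start, which counts as level. The third passage carries a 20.4 kcal/mol barrier for case C. A single starting conformer stands behind each barrier. End minus start of case C is 0.0 kcal/mol, too little to call one the lower. The barriers rise in the order case B, case A, case C.

The fused systems carry different groups: the ring with a methylated nitrogen in case A, the furan ring in case B, and the two methyl groups in case C. These molecules differ in more than the groups beside the axis. All the energies, angles and distances above come from one common treatment. The potential was fitted to ωB97M-V with def2-TZVPD. In all three paths, the methoxy-bearing carbon passes the bare nitrogen. One way over the top was found for each molecule, and others may exist.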